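The question: follow the reaction `CC(=O)/[CH:4]=[N+:2](/C)[O-:1].CC/[CH:6]=[CH:7]/C=O>>CC[C@@H:6]1[C@H:4](C(C)=O)[N:2](C)[O:1][C@H:7]1C=O` along its computed path from the reactant end to the product end, and state which bonds change, where the transition state lies and what the barrier is.

As drawn, from left to right, this step is a 1,3-dipolar cycloaddition of a nitrone to an alkene.

The answer begins at the reactant end, with two separate molecules. The nitrone is `CC(=O)/[CH:4]=[N+:2](/C)[O-:1]`. Its O1 carries the negative formal charge and its N2 the positive one. N2 also bears a methyl group and is doubly bonded to C4, and C4 bears an acetyl group and one hydrogen. The alkene is `CC/[CH:6]=[CH:7]/C=O`. Its double bond joins C6, which bears an ethyl group, to C7, which bears a formyl group. At this end C4 and C6 are unbonded, and so are O1 and C7.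

The product as drawn is `CC[C@@H:6]1[C@H:4](C(C)=O)[N:2](C)[O:1][C@H:7]1C=O`. Reading the two sides against each other, C4-C6 forms and O1-C7 forms, so two bonds form. A ring of five atoms closes through O1, N2, C4, C6 and C7. C4-N2 drops to a single bond, and C6-C7 drops to a single bond. N2-O1 is drawn single on both sides. The acetyl group stays on C4, the ethyl group on C6 and the formyl group on C7. The transition state of this path is endo, the reference group being the formyl group.

Two conventions apply to the numbers from here on. Unless something else is named, an energy here is an electronic energy at B3LYP-D3(BJ)/def2-SVP in the gas phase and a barrier is counted from the complex of the two partners. The bond orders are of Wiberg's kind, in the IAO basis.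

On the path, the atoms to watch are C4 with C6 and O1 with C7. In the calculation, once 2% of the stretch of the path in which the bonds change lies behind, the electronic energy at B3LYP-D3(BJ)/def2-SVP in the gas phase has come to 6.2 kcal/mol above the complex of the two partners; C4-C6 measures 2.70 Å (bond order 0.07), O1-C7 measures 2.62 Å (0.04).

Where does the transition state lie? 51% of the stretch of the path in which the bonds change lies before the transition state.

How high is the barrier? The calculation finds a 17.3 kcal/mol barrier in electronic energy above the complex of the two partners at B3LYP-D3(BJ)/def2-SVP in the gas phase. Right beside that comes a 20.1 kcal/mol barrier in electronic energy above the complex of the two partners at ωB97M-V/def2-TZVP//B3LYP-D3(BJ)/def2-SVP in the gas phase.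

How far have the two forming bonds come there? The two forming bonds have made 42% of their change in bond order at the transition state, on average: by that measure (under 40% early, over 60% late) it is central; where it lies on the way, in per cent of the stretch, is another measure.

Which of C4-C6 and O1-C7 has come further at the transition state? At the transition state, O1-C7 is less advanced than C4-C6.

Do the two new bonds change together or one after the other? Along the path C4-C6 changes before O1-C7. In figures, C4-C6 reaches half of its change at 49% of the stretch of the path in which the bonds change, and O1-C7 reaches half of its change at 69% of that stretch. Along the path the bonds change in one stage.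

The next point to read concerns C4-C6 and O1-C7 again. Once 74% of the stretch of the path in which the bonds change lies behind, the electronic energy at B3LYP-D3(BJ)/def2-SVP in the gas phase has come to 11.4 kcal/mol above the complex of the two partners; C4-C6 measures 1.67 Å (bond order 0.83), O1-C7 measures 1.96 Å (0.53).

At 74% of that stretch the path is not yet at its end: the energy there lies 21.5 kcal/mol above the minimum at the product end of the path. The step has a reaction energy of -10.1 kcal/mol in electronic energy between the minima at the two ends of the path at B3LYP-D3(BJ)/def2-SVP in the gas phase. B3LYP-D3(BJ)/def2-SVP puts this step's reaction energy too high: on the same geometries ωB97M-V/def2-TZVP gives -19.5 kcal/mol.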